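`N#CC[N:8]=[N+:6]=[N-:3].COC(=O)C[C:1]#[CH:9]>>COC(=O)C[c:1]1[n:8](CC#N)[n:6][n:3][cH:9]1`

`CC(C)[N:8]=[N+:6]=[N-:3].COC(=O)C[C:1]#[CH:9]>>COC(=O)C[c:1]1[n:8](C(C)C)[n:6][n:3][cH:9]1`

The two reactions drawn here belong to one class: read from left to right, each is a 1,3-dipolar cycloaddition of an azide to an alkyne.

The single change between the two structures is the group on N8, an atom that gains a bond in the reaction: the cyanomethyl member carries a methylene bearing a cyano group there, the isopropyl member a secondary carbon bearing two methyl groups. Each azide is a chain of three nitrogen atoms, N8, N6 and N3, drawn with a formal positive charge on the central N6 and a formal negative charge on the terminal N3. The alkyne is one and the same molecule in both members: a terminal alkyne whose C9 bears hydrogen and whose C1 bears a methylene joined to the carbonyl carbon of a methyl ester. In both members two new bonds form, N8-C1 and N3-C9. No bond breaks in the drawing: the nitrogen chain and the carbon-carbon triple bond stay joined and enter a ring. Each product is a five-membered triazole ring of C1, N8, N6, N3 and C9, drawn with no formal charges; the ester side chain stands on C1, next to the nitrogen that bears the varied group, and C9 keeps its hydrogen.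

The zero of both barriers is the separated molecules; both media use one set of geometries, optimised in the gas phase; gaps of 1.0 kcal/mol or less are left uncalled; all barriers here are electronic energies from one level, B3LYP-D3(BJ)/def2-SVP.

For the cyanomethyl member the barrier in the gas phase is 8.7 kcal/mol, for the isopropyl member it is 10.8 kcal/mol: the two lie 2.1 kcal/mol apart, and the cyanomethyl member has the lower barrier.

The cyanomethyl member's barrier stands at 11.2 kcal/mol and the isopropyl member's at 12.7 kcal/mol in a conductor-like polarizable continuum model of toluene, a gap of 1.5 kcal/mol with the cyanomethyl member as the lower.

Going from the gas phase to the conductor-like model of toluene, the barrier of the cyanomethyl member moves by +2.5 kcal/mol, that of the isopropyl member by +1.9 kcal/mol; with its sign, as the isopropyl member's barrier less the cyanomethyl member's, the gap reads +2.1 kcal/mol and then +1.5 kcal/mol: a move of 0.6 kcal/mol.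

Over 420 counted pairs, made of 327 reactions of this class, a gap moves by 0.2 kcal/mol in the median where a barrier moves by 1.2 kcal/mol (sizes alone), and by 0.5 kcal/mol or less in eight pairs of ten; the order that is called in the gas phase, in 226 pairs, stands in the conductor-like model of toluene in 201, is turned round in none and is too close to call in 25; the count takes in this pair too.

As for a further pair of this class, the gap in the gas phase stands for the gap in the conductor-like model of toluene, give or take 0.5 kcal/mol in eight cases of ten; a barrier by itself moves by 1.2 kcal/mol in the median, at least twice as far as a gap (0.2 kcal/mol); how true the continuum model is lies outside these numbers.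

Here the gap moves by 0.6 kcal/mol, which is beyond the allowance of 0.5 kcal/mol; and the order stands: the lower barrier is the cyanomethyl member's in the gas phase and in the conductor-like model of toluene.

How often such an estimate holds was counted on some computed cases of the class; for further cases it may hold less often.

The gas-phase barriers are better taken from ωB97M-V/def2-TZVP, which on the same geometries gives 15.7 kcal/mol for the cyanomethyl member and 17.5 kcal/mol for the isopropyl member.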